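Note to self, start from the drawing, `C=[CH:7][NH:9][CH2:3][NH:6]C=O>>[NH:9]=[CH2:3].C=[CH:7][NH:6]C=O`: a formyl group sits on N6, a vinyl group sits on N9 through its inner carbon C7, and the methylene C3 links the two nitrogens. The steps classed with this one are steps that start from one molecule, taken from a public data set and computed anew; they share one pattern of bonds with it: a carbon-nitrogen bond forms, two carbon-nitrogen bonds break and a carbon-nitrogen single bond becomes a double bond. The class takes in which changing bonds share an atom and leaves out all else in a structure; in size the members go up to 10 non-hydrogen atoms.

The reactant `C=[CH:7][NH:9][CH2:3][NH:6]C=O` is a single open-chain molecule, with a formamide unit at one end and a vinyl amine unit at the other. Each nitrogen bears one hydrogen, C3 bears two and C7 bears one. Two molecules come out of it. N9-C7 breaks, C3-N6 breaks and N6-C7 forms, so the vinyl group passes from N9 to N6. C3-N9 rises to a double bond. At the saddle point C7, N9, C3 and N6 form a ring of four atoms. What is new on the product side is methanimine `[CH2:3]=[NH:9]`, where N9 bears one hydrogen and C3 bears two, and the formamide `C=[CH:7][NH:6]C=O`, where N6 bears the formyl group, the vinyl group and one hydrogen.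

Electronic energies in the gas phase, barriers from the minimum at the reactant end of the path; both levels on geometries from B3LYP-D3(BJ)/def2-SVP. From B3LYP/def2-SVP to B3LYP-D3(BJ)/def2-SVP this step's barrier goes from 96.9 kcal/mol to 94.9 kcal/mol: by -2.0 kcal/mol. Over 162 steps of the class, computed alike, that change has a median of -0.7 kcal/mol; its middle eight tenths run from -1.6 kcal/mol to +0.2 kcal/mol: this step lies under the lower end of that span. A median move of -0.7 kcal/mol is less than the scatter around it: the allowance counts for more than the median; take the barrier at B3LYP/def2-SVP of a next step computed alike and add the median of its class; the barrier at B3LYP-D3(BJ)/def2-SVP should lie within 0.9 kcal/mol of that: it held in eight of ten or more of these steps. With nothing added this step's barriers at B3LYP/def2-SVP and at B3LYP-D3(BJ)/def2-SVP lie 2.0 kcal/mol apart; the class's median added gives a sum of 96.2 kcal/mol, 1.3 kcal/mol away: outside the allowance. This step belongs to the 162 steps counted.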